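Let us start with what we can all read off the board. `FC(F)(F)[C:2]#[N+:1][O-:4].FC(F)[C:9]1=[CH:5]CCCC1>>FC(F)[C@:9]12CCCC[C@H:5]1[C:2](C(F)(F)F)=[N:1][O:4]2` On the left, C2 carries the trifluoromethyl group and is drawn with a triple bond to N1. N1 bears a formal plus charge and is joined to O4, which bears a formal minus charge. Also on the left stands a six-membered carbon ring with one double bond, C5-C9. C5 carries one hydrogen, and C9 carries the difluoromethyl group. Each of the two alkene carbons also has a ring methylene beside it.

As drawn, from left to right, this step is a 1,3-dipolar cycloaddition of a nitrile oxide to an alkene.

In the drawing, two bonds form: C2-C5 and O4-C9. They close a new ring of five atoms, running through C2, N1, O4, C9 and C5, and this ring shares C5-C9 with the six-membered carbon ring. As drawn, C5-C9 drops to a single bond and C2-N1 drops to a double bond. In the product, C9 holds O4, C5, a ring methylene and the difluoromethyl group, while C5 keeps its hydrogen. C2 holds N1, C5 and the trifluoromethyl group.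

Now we can walk along the path, and two conventions go on the board for that walk. What follows is electronic energy at B3LYP-D3(BJ)/def2-SVP in the gas phase, with each barrier counted from the complex of the two partners, wherever nothing else is named. The bond orders are of Wiberg's kind, in the IAO basis.

On the climb, we keep our eyes on the two pairs of atoms that are to be joined, C2 with C5 and O4 with C9. Once 26% of the stretch of the path in which the bonds change lies behind, the electronic energy at B3LYP-D3(BJ)/def2-SVP in the gas phase has come to 13.8 kcal/mol above the complex of the two partners; C2-C5 measures 2.20 Å (bond order 0.28), O4-C9 measures 2.47 Å (0.16).

Where does the transition state lie? The transition state is reached at 27% of the stretch of the path in which the bonds change.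

How high is it? The calculation gives a 13.8 kcal/mol barrier at B3LYP-D3(BJ)/def2-SVP in the gas phase, in electronic energy, above the complex of the two partners. Beside it stands a 16.5 kcal/mol barrier at ωB97M-V/def2-TZVP//B3LYP-D3(BJ)/def2-SVP in the gas phase, in electronic energy, above the complex of the two partners.

How far have the bonds changed at this saddle point? Judged by how far the bond changes have come at the transition state, 24% on average (under 40% early, over 60% late), the transition state is early; the per cent of the stretch says where it lies on the way, which is another measure. Along the path the bonds change in one stage.

Then we look again at C2-C5 and O4-C9, the two bonds named in the drawing. Once 75% of the stretch of the path in which the bonds change lies behind, the electronic energy at B3LYP-D3(BJ)/def2-SVP in the gas phase has come to 14.2 kcal/mol below the complex of the two partners; C2-C5 measures 1.62 Å (bond order 0.91), O4-C9 measures 1.95 Å (0.62).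

At 75% of that stretch the path is not yet at its end: the energy there lies 27.6 kcal/mol above the minimum at the product end of the path. Over the whole path we have a reaction energy of -41.8 kcal/mol at B3LYP-D3(BJ)/def2-SVP in the gas phase, in electronic energy, between the minima at the two ends of the path. B3LYP-D3(BJ)/def2-SVP puts this step's reaction energy too high: on the same geometries ωB97M-V/def2-TZVP gives -51.4 kcal/mol.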